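The bonds to be made and broken can be read from `COC(=O)c1ccc([C:9]2=[CH:2][CH2:3]C[CH2:7]2)cc1>>COC(=O)c1ccc([C:9]2=[CH:7]C[CH:3]=[CH:2]2)cc1.[H][H]`: H3-H7 forms, H3-C3 breaks and C7-H7 breaks. The step drawn here, read from left to right, is a loss of dihydrogen from a five-membered ring (a 1,4-elimination across the ring). The reactant is a methyl benzoate that carries a cyclopentene ring at the para position of the benzene ring. That cyclopentene ring has five carbons and one double bond, and the benzene ring hangs on one of the two alkene carbons. C9 is that carbon: it bears the aryl group and is double-bonded to C2, which bears one hydrogen. C3 is the methylene carbon bonded to C2, and H3 is one of its two hydrogens. C7 is the methylene carbon bonded to C9, and H7 is one of its two hydrogens. C3 and C7 have no bond to each other: they are linked through a third methylene carbon, which carries no label, on one side and through C2 and C9 on the other. Neither the benzene ring nor the ester group has a bond that changes, and every atom is uncharged as drawn. H3 and H7 leave as one molecule. C3-C2 rises to a double bond and C9-C7 rises to a double bond, while C2-C9 drops to a single bond. What is new in the product is a cyclopentadiene ring, with the aryl group still on C9, and C3 and C7 now each bear one hydrogen; dihydrogen is the second product. Gas phase, electronic energies, barriers from the reactant at its lowest located minimum; the geometries come from B3LYP-D3(BJ)/def2-SVP. This step's barrier is 61.1 kcal/mol at B3LYP-D3(BJ)/def2-SVP and 61.3 kcal/mol at B3LYP-D3(BJ)/def2-TZVP: it moves by +0.2 kcal/mol. That move has a median of +0.9 kcal/mol in its class (149 steps computed alike) and runs from +0.3 kcal/mol to +1.7 kcal/mol in eight of ten: this step lies under the lower end of that span. Add the class's median to a barrier at B3LYP-D3(BJ)/def2-SVP: in eight of ten or more of these steps the sum lay within 0.8 kcal/mol of the barrier at B3LYP-D3(BJ)/def2-TZVP; on a next step of the class allow for as much. Held against this step: the sum, 62.0 kcal/mol, lies 0.7 kcal/mol from the barrier at B3LYP-D3(BJ)/def2-TZVP, 61.3 kcal/mol: inside the allowance.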